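The forecaster could see two drawn structures, the list of bonds that change, and the method that the energies were to come from. It could see no energy, no distance and no bond order. The reactant is `Fc1ccccc1C1C=CC=C1`, with labels `Fc1ccccc1[C@@H:4]1[CH:2]=[CH:5][CH:7]=[CH:1]1`, and the product is `Fc1ccccc1C1=CC=CC1`.

What do the drawings say by themselves? C4 is a ring atom of a five-membered carbon ring. It bears the fluorophenyl group and the hydrogen H4, and its ring neighbours are C2 and C1. In the product the former H4 stands on C1. The bond H4-C4 breaks and the bond H4-C1 forms. Around the ring the double bonds change places: C4-C2 rises to a double bond and C5-C7 rises to a double bond. C2-C5 drops to a single bond and C7-C1 drops to a single bond. In the product C4 is a doubly bonded carbon that still carries the aryl ring.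

How did the reasoning go from there? The forecaster reasoned that the aryl group would join the diene once C4 has given up its hydrogen, and that this would stabilise the product. It thought that the same group should spread out the character that develops at C4 on the way. The barrier was therefore expected to lie somewhat under that of a ring without the aryl group. The forecaster pictured the hydrogen between two carbons that the ring already keeps close, so it expected a compact arrangement with both bonds to H4 stretched beyond a normal bond. It reasoned that a stabilised product should push the transition state toward the reactant side. The breaking bond was thus expected to be the shorter of the two, and the transition state was expected to be early.

Where does the hydrogen stand at the saddle point? In the optimised reactant the bond to be given up appears as H4-C4 at 1.11 Å at the reactant end of the path. The saddle point itself has H4-C4 at 1.30 Å at the transition state. On this bond, the forecast of 1.38 Å for H4-C4 was 0.08 Å too long, which counts as a hit.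

The other bond to H4 comes next. The same structure shows H4-C1 at 1.33 Å, and the path ends with H4-C1 at 1.10 Å at the product end of the path. The blind forecast of 1.43 Å for H4-C1 at the transition state was 0.10 Å too long, which counts as a hit.

What kind of motion carries the system over the top? The frequency analysis yields a single imaginary frequency of 1167i cm-1. Within that motion, of the stretching of the two forming and breaking bonds in the imaginary mode, H4-C1 makes up 55%.

How high is the climb? A word on conventions is needed here: the level is ωB97M-V/def2-TZVP//B3LYP-D3(BJ)/def2-SVP in the gas phase and the energies are given in electronic energy, unless something else is named; a barrier is counted from the reactant at its lowest located minimum. The calculation finds a barrier in electronic energy above the reactant at its lowest located minimum at ωB97M-V/def2-TZVP//B3LYP-D3(BJ)/def2-SVP in the gas phase that comes to 23.6 kcal/mol. As to that height, the blind forecast of 24.0 kcal/mol for the barrier in electronic energy above the reactant at its lowest located minimum at ωB97M-V/def2-TZVP//B3LYP-D3(BJ)/def2-SVP in the gas phase was 0.4 kcal/mol too high, which counts as a hit. For the whole step there is a reaction energy in electronic energy between the separate, relaxed molecules of the two sides at ωB97M-V/def2-TZVP//B3LYP-D3(BJ)/def2-SVP in the gas phase that comes to -4.7 kcal/mol.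

How far have the bonds come at the top? One definition goes with this question: by bond order is meant the Wiberg bond order in the IAO basis, by charge the IAO charge, at B3LYP-D3(BJ)/def2-SVP. The two bonds to the hydrogen carry an H4-C4 bond order of 0.45 at the transition state and an H4-C1 bond order of 0.41. Around the ring stand a C4-C2 bond order of 1.30, a C2-C5 bond order of 1.49 and a C5-C7 bond order of 1.42. The remaining ring bond on the list has a C7-C1 bond order of 1.40. Counted as progress, on average the two forming and breaking bonds stand at 47% of their change in bond order. Regarding the place of the saddle point along the path, the blind forecast that the transition state would be early does not hold: the transition state is central.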